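`C[C:2]1(C)[S:8][CH:1]=[CH:6][CH:4]=[C:5]1c1c(F)c(F)c(F)c(F)c1F`

Two methyl groups sit on C2 in the reaction `C[C:2]1(C)[S:8][CH:1]=[CH:6][CH:4]=[C:5]1c1c(F)c(F)c(F)c(F)c1F>>C[C:2](C)=[C:5](c1c(F)c(F)c(F)c(F)c1F)/[CH:4]=[CH:6]\[CH:1]=[S:8]`, and a pentafluorophenyl group sits on the neighbouring C5. The reactant is a six-membered ring of one sulfur atom and five carbon atoms, with two carbon-carbon double bonds joined by one single bond. C2 is the saturated ring carbon: besides its methyl groups it is bonded to S8 and to C5. The other neighbour of S8 is C1, which bears one hydrogen, as do C6 and C4, the two atoms that link C1 to C5. The pentafluorophenyl group is attached to C5 through one of its ring carbons, and both positions beside that carbon carry fluorine. In the single step drawn, S8-C2 breaks and the ring opens to a chain. S8-C1 rises to a double bond, and C1 now bears a thiocarbonyl sulfur and one hydrogen. C2-C5 rises to a double bond at the new alkene end of the chain, and C5-C4 drops to a single bond. C4-C6 rises to a double bond, drawn cis between C5 and C1, and C6-C1 drops to a single bond.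

37 reactions that we have computed ourselves make up a card (the numbers of one class's reactions, counted together) of this reaction's class: each is, as drawn, a six-electron ring opening of a 2H-thiopyran, in which the bond from sulfur to the saturated ring carbon breaks, to an open-chain thiocarbonyl compound with a cis middle double bond; they all start from 2,2-dimethyl-2H-thiopyran, a 2,2-dimethyl-2H-thiopyran with one further group at position 3, 4, 5 or 6, or a 2H-thiopyran whose only group stands at position 6. The setting: electronic energy, ωB97M-V/def2-TZVP//B3LYP-D3(BJ)/def2-SVP, the gas phase; a barrier is measured from the minimum at the reactant end of the path. The card's median barrier is 31.6 kcal/mol, and eight of ten of its barriers lie between 30.2 kcal/mol and 32.4 kcal/mol. Tried on its own members, each left out in turn, the median of the others misses the calculated barrier by 1.2 kcal/mol on the mean; 89% of these estimates lie within two kcal/mol. For this reaction the estimate, the median of the other members, is 31.6 kcal/mol. For this reaction the calculation gives a barrier of 29.7 kcal/mol. Against the card's middle eight tenths this barrier lies under the span's lower end. At 1.9 kcal/mol too high, the estimate's miss is larger than the card's mean error of 1.2 kcal/mol. At the saddle point, the card has S8-C2 between 2.61 Å and 2.70 Å in eight of ten reactions and estimates 2.65 Å; calculated: 2.69 Å.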